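The forecaster could see the structures, the bonds that change, the level and the medium. It could see no number from the calculation. I start from the same place, with the drawing.

The step as drawn is `Fc1c(F)c(F)c([N:1]=[N+:6]=[N-:2])c(F)c1F.C/[CH:3]=[CH:4]\[N+](=O)[O-]>>C[C@H:3]1[N:1](c2c(F)c(F)c(F)c(F)c2F)[N:6]=[N:2][C@H:4]1[N+](=O)[O-]`.

The step drawn here, read from left to right, is a 1,3-dipolar cycloaddition of an azide to an alkene.

Partner A is `[N-:2]=[N+:6]=[N:1]c1c(F)c(F)c(F)c(F)c1F`, which bears N1, N2 and N6, and partner B is `C/[CH:3]=[CH:4]\[N+](=O)[O-]`, which bears C3 and C4.

I read the drawing atom by atom. N1 carries the pentafluorophenyl ring. C3 carries a methyl group. C4 carries the nitro group. Two bonds form, N1-C3 and N2-C4. The product holds a five-membered ring.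

Now the forecast, step by step. The forecaster reasoned that the nitro group should make the alkene electron poor. It reasoned that the filled orbital of the azide should donate into the empty orbital of the alkene. The forecaster expected the largest lobes of those orbitals on N1 and C3. It inferred that N1-C3 should run clearly ahead of N2-C4. The forecaster concluded that N2-C4 should be the longer of the two distances at the transition state. The forecaster reasoned that the pentafluorophenyl group should blunt the azide, and that the nitro group should make up for it. The forecaster judged that both bonds would be partly made, and that the transition state would be central. The forecaster guessed a number for the barrier and one for each distance.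

That closes the forecast. I turn to the calculation now, and I commit to an order: geometry, then progress along the path, then energy.

I go to the saddle point and take one bond at a time. The optimised structure has N1-C3 at 2.09 Å at the transition state.

The forecast of 2.12 Å for N1-C3 was 0.03 Å too long, which counts as a hit.

The second new bond is next, in the same structure, with N2-C4 at 2.13 Å.

The forecast of 2.38 Å for N2-C4 was 0.25 Å too long.

For comparison I need the finished ring, which has N1-C3 at 1.48 Å at the product end of the path and N2-C4 at 1.47 Å.

Distances alone leave the question of progress open, so I need one convention: by bond order is meant the Wiberg bond order in the IAO basis, by charge the IAO charge, at B3LYP-D3(BJ)/def2-SVP.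

The saddle point carries an N1-C3 bond order of 0.35 at the transition state and an N2-C4 bond order of 0.36. Elsewhere in the same structure I find a C3-C4 bond order of 1.44 and an N2-N6 bond order of 2.13.

Now I ask how far along the path this point lies. The two forming bonds have made 36% of their change in bond order on average. The two forming bonds also show a synchronicity of 0.98 at the transition state. They run more nearly in step than in the blind forecast, which had N1-C3 clearly ahead of N2-C4.

The blind forecast that the transition state would be central does not hold: the saddle point is early.

That leaves the energy, and I fix the terms before I touch it. Energies are given in electronic energy at B3LYP-D3(BJ)/def2-TZVP//B3LYP-D3(BJ)/def2-SVP in the gas phase and a barrier is counted from the separated molecules, unless something else is named.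

I begin with the cost of reshaping the two molecules. The electronic distortion energy of partner A at B3LYP-D3(BJ)/def2-SVP in the gas phase, 20.9 kcal/mol, is larger than that of partner B, 8.4 kcal/mol. Against that stands an electronic interaction energy of -18.7 kcal/mol between the two distorted partners at the transition state at B3LYP-D3(BJ)/def2-SVP in the gas phase.

Next I look at the whole step, from one side of the arrow to the other. The calculation has a reaction energy that comes to -18.3 kcal/mol between the separate, relaxed molecules of the two sides, in electronic energy at B3LYP-D3(BJ)/def2-TZVP//B3LYP-D3(BJ)/def2-SVP in the gas phase.

I swap the medium for a moment. At B3LYP-D3(BJ)/def2-SVP, in electronic energy, the SMD (solvation model based on density) continuum model of acetonitrile in place of the gas phase moves the barrier, counted from the separated molecules, by 0.7 kcal/mol: the two values count as about the same.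

Now the height of the climb itself, the last thing I have to settle.

Keeping the structures of the saddle point and of the minima on both sides as B3LYP-D3(BJ)/def2-SVP gave them, the barrier in electronic energy above the separated molecules in the gas phase is 10.7 kcal/mol at B3LYP-D3(BJ)/def2-SVP, 17.8 kcal/mol at B3LYP/6-31G(d), 13.8 kcal/mol at M06-2X/6-31G(d), 10.5 kcal/mol at PBE0-D3(BJ)/def2-SVP and 14.7 kcal/mol at B3LYP-D3(BJ)/def2-TZVP.

The blind forecast of 16.5 kcal/mol for the barrier in electronic energy above the separated molecules at B3LYP-D3(BJ)/def2-TZVP//B3LYP-D3(BJ)/def2-SVP in the gas phase was 1.8 kcal/mol too high, which counts as a hit. With the geometries unchanged, a better level, ωB97M-V/def2-TZVP, gives this step a barrier of 16.1 kcal/mol and a reaction energy of -29.0 kcal/mol.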